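`COC(=O)[c:3]1[cH:5][cH:4]o[cH:2]1.c1coc([CH:9]=[O:6])n1`

I start with the ring in which the bonds change: C4, C5, C3, C2, O6 and C9, six atoms at a transition state that the calculation finds endo. The reaction as drawn is `COC(=O)[c:3]1[cH:5][cH:4]o[cH:2]1.c1coc([CH:9]=[O:6])n1>>COC(=O)[C:3]1=[CH:5][C@H:4]2O[C@@H:2]1[O:6][C@H:9]2c1ncco1`. The ester group stands on C3. C9 and O6 are the carbon and oxygen of the aldehyde group on the partner. Two bonds form: C4-C9 and C2-O6. C9-O6 drops to a single bond. C4-C5 and C3-C2 each drop to a single bond. C5-C3 rises to a double bond. As drawn, from left to right, this step is a hetero-Diels-Alder reaction of a diene with a heterodienophile.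

I have one saddle point. How high is it? Which kind of energy do I quote? From which zero do I count? I fix my convention: energies are given in electronic energy at ωB97M-V/def2-TZVP//B3LYP-D3(BJ)/def2-SVP in the gas phase and a barrier is counted from the separated molecules, unless something else is named. On that count the step faces a 22.0 kcal/mol barrier at ωB97M-V/def2-TZVP//B3LYP-D3(BJ)/def2-SVP in the gas phase, in electronic energy, above the separated molecules.

Now I walk through the kinds of energy. I bring in zero-point energy and write down a 23.2 kcal/mol barrier at ωB97M-V/def2-TZVP//B3LYP-D3(BJ)/def2-SVP in the gas phase, in electronic energy with zero-point energy, above the separated molecules. Enthalpy is my next stop, with a 22.7 kcal/mol barrier at ωB97M-V/def2-TZVP//B3LYP-D3(BJ)/def2-SVP in the gas phase, in enthalpy, above the separated molecules. With free energy I reach a 36.2 kcal/mol barrier at ωB97M-V/def2-TZVP//B3LYP-D3(BJ)/def2-SVP in the gas phase, in free energy (harmonic, 1 atm), above the separated molecules. The treatment of low modes brings me to a 37.4 kcal/mol barrier at ωB97M-V/def2-TZVP//B3LYP-D3(BJ)/def2-SVP in the gas phase, in free energy (low modes after Grimme, 1 atm), above the separated molecules. A standard state names the pressure or concentration at which each species is taken when its free energy is quoted. I switch the standard state and note a 34.3 kcal/mol barrier at ωB97M-V/def2-TZVP//B3LYP-D3(BJ)/def2-SVP in the gas phase, in free energy (harmonic, 1 M), above the separated molecules. With the low modes treated as well, I note a 35.5 kcal/mol barrier at ωB97M-V/def2-TZVP//B3LYP-D3(BJ)/def2-SVP in the gas phase, in free energy (low modes after Grimme, 1 M), above the separated molecules.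

Now the zero. The two partners also form a complex, and that minimum at the reactant end is a starting point of its own. From there I count a 29.0 kcal/mol barrier at ωB97M-V/def2-TZVP//B3LYP-D3(BJ)/def2-SVP in the gas phase, in electronic energy, above the complex of the two partners. In free energy from the complex, I count a 31.1 kcal/mol barrier at ωB97M-V/def2-TZVP//B3LYP-D3(BJ)/def2-SVP in the gas phase, in free energy (low modes after Grimme, 1 M), above the complex of the two partners. How far apart do the two zeros lie? Counted from the complex of the two partners the barrier in electronic energy at B3LYP-D3(BJ)/def2-SVP in the gas phase is 9.3 kcal/mol higher than counted from the separated molecules. Keep basis-set superposition in mind: with a double-zeta basis, partners that sit close use each other's basis functions, so the complex and the saddle point both come out a few kcal/mol too low relative to the separated molecules.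

Where does the step lead? The step has a 16.8 kcal/mol reaction energy at B3LYP-D3(BJ)/def2-SVP in the gas phase, in electronic energy, between the minima at the two ends of the path. It also has an 8.9 kcal/mol reaction energy at ωB97M-V/def2-TZVP//B3LYP-D3(BJ)/def2-SVP in the gas phase, in electronic energy, between the minima at the two ends of the path.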